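`C[C:5](=O)[O:6]/[CH:9]=[CH:7]\[CH:8]=[N:4]\c1cccc(Cl)c1>>C[C:5](=O)[N:4](c1cccc(Cl)c1)/[CH:8]=[CH:7]\[CH:9]=[O:6]`

`C[C:5](=O)[O:6]/[CH:9]=[CH:7]\[CH:8]=[N:4]\CC#N>>C[C:5](=O)[N:4](CC#N)/[CH:8]=[CH:7]\[CH:9]=[O:6]`

The pair shown is made of two reactions of a single class: from left to right as drawn, a 1,5-shift of an acyl group from oxygen to nitrogen each time.

One group on N4 separates the two structures: the 3-chlorophenyl member bears a 3-chlorophenyl ring there, and the cyanomethyl member a cyanomethyl group, a methylene carbon carrying a cyano group. On the left-hand side of each reaction stands an open chain. An acetyl group, with C5 as its carbonyl carbon, is bonded through O6 to C9. C9 is double-bonded to C7, C7 is singly bonded to C8, and C8 is double-bonded to N4. On the right-hand side stands an open chain that ends in an aldehyde, with C9 as the aldehyde carbon, and N4 at the other end bears the acetyl group. The right-hand side has the bond N4-C5, which the left-hand side lacks, and O6-C5 is gone. Along the chain, N4-C8 drops to a single bond, C8-C7 rises to a double bond, C7-C9 drops to a single bond and C9-O6 rises to a double bond. On both sides the changed group is bonded directly to N4, an atom whose bonds change. The chlorine of the 3-chlorophenyl member sits away from that atom, at a meta position of the ring, and the cyano group of the cyanomethyl member sits one carbon away from it.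

Two reaction energies within 1.0 kcal/mol of each other are too close to call; otherwise the more negative one is named as the lower; structures are not part of the comparison: reactants and products are those of B3LYP-D3(BJ)/def2-SVP, and so are the harmonic frequencies; neither the level nor the medium changes: each number is a reaction energy at B3LYP-D3(BJ)/def2-SVP in the gas phase; a reaction energy is, for both members, the difference between the reactant and the product, each at its lowest located minimum, left-hand side subtracted from right-hand side; a molecule's zero-point-corrected energy takes in, beside the electronic energy, the energy that its harmonic vibrations keep at absolute zero. For the reaction energy in electronic energy the calculation returns -1.5 kcal/mol for the 3-chlorophenyl member and -5.3 kcal/mol for the cyanomethyl member: the cyanomethyl member is lower in reaction energy by 3.8 kcal/mol. The 3-chlorophenyl member has a reaction energy of -1.1 kcal/mol in the zero-point-corrected energy, the cyanomethyl member one of -4.9 kcal/mol: the cyanomethyl member is lower in reaction energy by 3.8 kcal/mol. The difference, the cyanomethyl member's reaction energy less the 3-chlorophenyl member's, is what a formal exchange would cost or give: the cyanomethyl member's reaction forwards together with the 3-chlorophenyl member's backwards. The shifts from electronic energy to the zero-point-corrected energy are +0.4 kcal/mol (the 3-chlorophenyl member) and +0.4 kcal/mol (the cyanomethyl member); the difference is -3.8 kcal/mol both times: unchanged to the tenth. In this class, where 168 pairs of 147 reactions are counted, signs aside, the median is 0.8 kcal/mol for a reaction energy's shift and 0.2 kcal/mol for a difference's change, and 0.4 kcal/mol bounds the change in eight pairs out of ten; a lower member is named in electronic energy in 107 pairs; in the zero-point-corrected energy that member stays lower in 103, gives way in none, and the call is too close in 4; this pair is part of that count. If the pair is a new one of this class, carry the difference in electronic energy over unchanged; eight times out of ten the difference in the zero-point-corrected energy lies within 0.4 kcal/mol of that; the ranking is kept in 103 of 107 ranked pairs; for a single reaction energy the median shift is 0.8 kcal/mol, two times the difference's 0.2 kcal/mol or more; agreement between the two settings is counted; the accuracy of the harmonic treatment is a separate matter. In this pair the difference is the same to the tenth at both settings, within the rule's 0.4 kcal/mol; in electronic energy as in the zero-point-corrected energy, the lower reaction energy belongs to the cyanomethyl member.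

How often such an estimate holds was counted on some computed cases of the class; for further cases it may hold less often.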